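In `C[N:1]1[C:2](=[O:5])[C:8](=O)[C:3](Cl)=[C:6]1c1cccc(Cl)c1>>C/[N:1]=[C:6](\c1cccc(Cl)c1)[C:3](Cl)=[C:8]=O.[C-:2]#[O+:5]`, two bonds have to be broken, N1-C2 and C2-C8, and no new connection between atoms appears. Both bonds end at C2, a carbonyl carbon of the ring, which leaves with its oxygen O5 as carbon monoxide, a separate molecule; C2-O5 rises to the triple bond of that molecule. The reactant is a neutral five-membered ring of one nitrogen and four carbons, with a carbon-carbon double bond between C3 and C6 and two carbonyl groups side by side. On the nitrogen N1 stands a methyl group. The neighbour of C2 on the other side, C8, is the second carbonyl carbon, and it is bonded to C3, which bears a chlorine atom. C6 is the ring carbon bonded to N1, and it bears a phenyl ring with a chlorine atom in the meta position. Opening the ring leaves an open chain. At one end, N1-C6 rises to a double bond, which makes N1 the nitrogen of an imine, and C3-C6 drops to a single bond. At the other end, C8-C3 rises to a double bond, and C8, double-bonded to its own oxygen as well, is now the central carbon of a ketene.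

Of this reaction's class 37 reactions are computed by us and summarised on a card (the numbers of one class's reactions, counted together); each is, as drawn, a loss of carbon monoxide from a pyrrole-2,3-dione to an imidoylketene; all of them start from a 1-methylpyrrole-2,3-dione with an aryl or hetaryl group at position 5 and hydrogen, a methyl group or chlorine at position 4. The level is ωB97M-V/def2-TZVP//B3LYP-D3(BJ)/def2-SVP in the gas phase, the energies are electronic, and a barrier counts from the minimum at the reactant end of the path. The barriers on the card centre on a median of 47.3 kcal/mol and, for eight of ten, stay between 43.7 kcal/mol and 47.9 kcal/mol. Tried on its own members, each left out in turn, the median of the others misses the calculated barrier by 0.9 kcal/mol on the mean; 86% of these estimates lie within two kcal/mol. For this reaction, left out of the count, the card says 47.3 kcal/mol. Computed for this reaction itself, the barrier is 47.3 kcal/mol. Against the card's middle eight tenths this barrier lies inside the span. The estimate meets the calculated barrier to the tenth; the card's mean error is 0.9 kcal/mol. At the saddle point, N1-C2 spans 2.08 Å to 2.16 Å over the card's middle eight tenths, is estimated at 2.11 Å and calculated at 2.16 Å; C2-C8 spans 2.27 Å to 2.31 Å over the card's middle eight tenths, is estimated at 2.29 Å and calculated at 2.31 Å.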